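The forecaster had before it only the drawn structures, the list of bonds that change, and the level and medium that were asked for; no length, no bond order and no energy of the calculation was available to it. The reaction is `C=[CH:4][C@H:2](C)[C:3](=O)[O:6]C>>C[CH:2]=[C:3]=O.C=[CH:4][O:6]C`. In the reactant `C=[CH:4][C@H:2](C)[C:3](=O)[O:6]C`, C2 bears a methyl group, the vinyl carbon C4 and the ester carbon C3, and C3 bears the methoxy oxygen O6. On the product side stand two molecules, `C[CH:2]=[C:3]=O` and `C=[CH:4][O:6]C`. Between these pictures C2-C4 breaks, C3-O6 breaks, and C4-O6 forms as a new bond. C2-C3 rises to a double bond in the first product. The reacting atoms C2, C3, O6 and C4 make up a ring of four atoms at the saddle point.

The forecaster reasoned that a four-membered arrangement of this kind would allow only poor orbital overlap, so that the barrier should be high. It thought that the methyl group on C2 might help somewhat, and that the carbonyl oxygen could ease the loosening of the ester carbon-oxygen bond. The forecaster argued that two single bonds would be given up against one new single bond. From this it expected the breaking bonds to be clearly stretched at the saddle point, and it expected the new carbon-oxygen bond to be still long. For the position of the transition state its guess was central.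

The geometry comes next. At the saddle point the calculation gives a C4-O6 distance of 1.64 Å at the transition state and a C3-O6 distance of 1.65 Å, and the four-membered ring is completed by a C2-C4 distance of 2.01 Å. For what follows, by bond order is meant the Wiberg bond order in the IAO basis, by charge the IAO charge, at B3LYP-D3(BJ)/def2-SVP on the data set's geometries. The calculation gives a C4-O6 bond order of 0.61 at the transition state and a C3-O6 bond order of 0.58. For the carbon-carbon bonds of the ring it gives a C2-C4 bond order of 0.45 and a C2-C3 bond order of 1.24. On how far each bond has come: C4-O6 has made 56% of its change in bond order, C2-C4 has made 55% of its change in bond order, and C3-O6 has made 46% of its change in bond order. As an average, the three forming and breaking bonds have made 53% of their change in bond order on average, and the calculation assigns a synchronicity of 0.94 at the transition state. The charges it finds in the ring are 0.47 e on C3 at the transition state and -0.27 e on C2.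

The question of height needs a convention: barriers are counted from the reactant as the data set optimised it on its own; unless something else is named they are given in electronic energy, in the gas phase, at B3LYP-D3/TZVP. The energies are the RGD1 data set's own, at B3LYP-D3/TZVP; the set assigned the saddle point to this reaction with a trained classifier and reports no path followed from it at a DFT level; bond orders and charges are ours, at B3LYP-D3(BJ)/def2-SVP on the data set's geometries. What is shown is thus a saddle point and the two sides, and the assignment rests on what that statement names. The calculation gives a 93.0 kcal/mol barrier in electronic energy at B3LYP-D3/TZVP in the gas phase (above the reactant as the data set optimised it on its own). For the two sides it gives a reaction energy of 40.4 kcal/mol in electronic energy at B3LYP-D3/TZVP in the gas phase (between the molecules of the two sides, each as the data set optimised it on its own). The back reaction of the two products has a reverse barrier of 52.6 kcal/mol in electronic energy at B3LYP-D3/TZVP in the gas phase (above the separate products, each as the data set optimised it on its own).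

The verdicts can now be taken item by item. On the new carbon-oxygen bond: the blind forecast of 2.00 Å for C4-O6 at the transition state came out 0.36 Å too long. On the ester carbon-oxygen bond: the forecast of 1.95 Å for C3-O6 came out 0.30 Å too long. On the position of the saddle point: the blind forecast that the transition state would be central holds: this is a central transition state. On the height: the blind forecast of 62.0 kcal/mol for the barrier in electronic energy at B3LYP-D3/TZVP in the gas phase (above the reactant as the data set optimised it on its own) came out 31.0 kcal/mol too low.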